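`C[CH:4]=[C:5](O)O.C=[CH:3][O:7]C`

Start with the ring: at the transition state of this step the reacting atoms C3, C4, C5 and O7 form a ring of four atoms, and every bond that changes is an edge of that ring. The reaction as drawn is `C[CH:4]=[C:5](O)O.C=[CH:3][O:7]C>>C=[CH:3][CH:4](C)[C:5](O)(O)[O:7]C`. What can you read off the structures? Take the left side. In `C[CH:4]=[C:5](O)O`, C4 carries a methyl group and a double bond to C5, and C5 carries two hydroxyl groups. In `C=[CH:3][O:7]C`, C3 carries a double bond to a methylene end and a single bond to O7, and O7 carries a methyl group. Now the right side, `C=[CH:3][CH:4](C)[C:5](O)(O)[O:7]C`. C3 keeps its double bond to the methylene end, but its single bond now goes to C4. C4 keeps its methyl group, and C5 keeps both hydroxyl groups. O7 with its methyl group now stands on C5, which holds three oxygen atoms. So the methoxy group has moved from C3 to C5, and C4 has taken its place on C3.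

What has to happen to the bonds, then? C3-C4 forms. O7-C5 forms. C3-O7 breaks. C5-C4 drops to a single bond. That leaves three things open, and you can put them to the calculation. Where along the path does the transition state lie? How high is the barrier? And do these bonds change together or one after the other?

Two conventions for what comes next. Barriers are counted from the complex of the two partners; unless something else is named they are given in electronic energy, in the gas phase, at B3LYP-D3(BJ)/def2-SVP. By bond order is meant the Wiberg bond order in the IAO basis.

Now walk the path from the reactant end. Look at the two gaps across the ring, C3 to C4 and O7 to C5, and at the carbon-oxygen bond that has to break, C3-O7. 1% into the stretch of the path in which the bonds change, the electronic energy at B3LYP-D3(BJ)/def2-SVP in the gas phase stands at 27.2 kcal/mol above the complex of the two partners; C3-C4 is 2.34 Å long (bond order 0.11), O7-C5 is 2.55 Å long (0.01), C3-O7 is 1.38 Å long (0.99).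

Where is the transition state? The transition state lies at 47% of the stretch of the path in which the bonds change, and judged by how far the bond changes have come, the transition state is central. How high does it stand? The calculation gives a barrier in electronic energy above the complex of the two partners at B3LYP-D3(BJ)/def2-SVP in the gas phase that comes to 56.1 kcal/mol. Beside that barrier stands a barrier in electronic energy above the complex of the two partners at ωB97M-V/def2-TZVP//B3LYP-D3(BJ)/def2-SVP in the gas phase that comes to 57.3 kcal/mol.

Do the bonds change together, then, or one after the other? The path runs in one stage. For the sequence, set the new carbon-carbon bond against each of the other two. Along the path O7-C5 lags behind C3-C4, and along the path C3-C4 changes before C3-O7. Where does each bond reach its halfway mark? C3-C4 is half changed at 24% of the stretch of the path in which the bonds change; C3-O7 is half changed at 51% of that stretch; O7-C5 is half changed at 69% of that stretch.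

Then go on past the transition state and look once more at the same three bonds around the ring. 76% into the stretch of the path in which the bonds change, the electronic energy at B3LYP-D3(BJ)/def2-SVP in the gas phase stands at 34.0 kcal/mol above the complex of the two partners; C3-C4 is 1.51 Å long (bond order 0.99), O7-C5 is 1.84 Å long (0.55), C3-O7 is 2.08 Å long (0.13). The point at 76% of that stretch is not the path's end: its energy stands 54.1 kcal/mol above the minimum at the product end of the path. The step has a reaction energy in electronic energy between the minima at the two ends of the path at B3LYP-D3(BJ)/def2-SVP in the gas phase that comes to -20.1 kcal/mol.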